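A: Start from the drawn reactant, `[H]/N=C/O[CH:1]=[O:6]`. C1 is a formyl carbon: it carries H1, a double bond to O6, and a single bond to the ester-type oxygen that leads on to the imine carbon.

B: And the product, `[H]/N=C/[O+]=[C-:1][OH:6]`?

A: There the former H1 sits on O6. C1 has no hydrogen left and is drawn with a negative formal charge, next to a positively charged oxygen that is now doubly bonded to it.

B: Then the bond changes can be read directly.

A: Yes. C1-H1 breaks and O6-H1 forms. C1-O6 drops to a single bond. The hydrogen moves between two neighbouring atoms, and at the saddle point the reacting atoms C1, H1 and O6 form a ring of three atoms.

B: Where do the geometries come from?

A: The saddle point and the minima on both sides were optimised at B3LYP-D3(BJ)/def2-SVP. The other levels are single points on those geometries.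

B: Then I have questions. How high is the climb for this hydrogen shift? How much does the number move when the dispersion term is left out, and how much on going to ωB97M-V/def2-TZVP?

A: The convention comes before any number: energies are given in electronic energy at B3LYP-D3(BJ)/def2-SVP in the gas phase, unless something else is named, and a barrier is counted from the minimum at the reactant end of the path.

B: Shifts before barriers, please. Begin with the dispersion term.

A: The calculation gives a clear statement there: at B3LYP-D3(BJ)/def2-SVP, in electronic energy, the D3(BJ) dispersion term moves the barrier, counted from the minimum at the reactant end of the path, by 0.1 kcal/mol, which counts as about the same.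

B: And the step to the other level?

A: According to the calculation, in electronic energy in the gas phase, the change from B3LYP-D3(BJ)/def2-SVP to ωB97M-V/def2-TZVP//B3LYP-D3(BJ)/def2-SVP lowers the barrier, counted from the minimum at the reactant end of the path, by 2.5 kcal/mol.

B: Now the barriers themselves, all three levels side by side.

A: The calculation finds that on the geometries optimised at B3LYP-D3(BJ)/def2-SVP, the saddle point's and those of the minima on both sides, the barrier in electronic energy above the minimum at the reactant end of the path in the gas phase comes to 83.2 kcal/mol at B3LYP-D3(BJ)/def2-SVP, 83.1 kcal/mol at B3LYP/def2-SVP and 80.7 kcal/mol at ωB97M-V/def2-TZVP.

B: What about the reaction energy, from the reactant minimum to the product with its separated formal charges?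

A: For the geometry's own level the calculation gives a reaction energy of 49.2 kcal/mol in electronic energy between the minima at the two ends of the path at B3LYP-D3(BJ)/def2-SVP in the gas phase.

B: With the dispersion term taken out?

A: That single point gives a reaction energy of 49.2 kcal/mol in electronic energy between the minima at the two ends of the path at B3LYP/def2-SVP//B3LYP-D3(BJ)/def2-SVP in the gas phase.

B: And the remaining level?

A: There the calculation gives a reaction energy of 44.8 kcal/mol in electronic energy between the minima at the two ends of the path at ωB97M-V/def2-TZVP//B3LYP-D3(BJ)/def2-SVP in the gas phase.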